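`Clc1ccc(/[CH:8]=[CH:4]/[CH2:3][B:9](Cl)Cl)cc1>>Clc1ccc([C@H:8]([B:9](Cl)Cl)[CH:4]=[CH2:3])cc1`

`C[Si](C)(C)/[CH:8]=[CH:4]/[CH2:3][B:9](Cl)Cl>>C[Si](C)(C)[C@H:8]([CH:4]=[CH2:3])[B:9](Cl)Cl`

Each of the two reactions drawn here, read from left to right, is a 1,3-borotropic shift of an allylboron compound.

One thing differs between the two structures: the group on C8, a 4-chlorophenyl ring in the 4-chlorophenyl member and a trimethylsilyl group in the trimethylsilyl member. Each reactant has a three-carbon allyl chain, C3, C4 and C8, with a boron atom, B9, on the methylene end C3. B9 carries two chlorines. C4 and C8 are joined by a double bond, drawn trans, and each holds one hydrogen. In the 4-chlorophenyl member, a benzene ring is attached to C8 through one ring carbon, with its chlorine para to that attachment. In the trimethylsilyl member, a silicon bearing three methyl groups is bonded directly to C8. The bond changes are the same in both reactions: B9-C8 forms and B9-C3 breaks. C3-C4 rises to a double bond, and C4-C8 drops to a single bond. The varied group therefore stands on an atom that gains a bond to boron, and none of its own bonds changes as drawn. Each product has a vinyl group, C4 and C3, on C8. C8 also bears B9 with its two chlorines, one hydrogen and the varied group. C8 is a stereocentre as drawn.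

The energies at both levels rest on the geometries optimised at B3LYP-D3(BJ)/def2-SVP; either member's barrier starts from the reactant at its lowest located minimum; every barrier below is an electronic energy in the gas phase; two barriers that lie 1.0 kcal/mol or less apart count as too close to call.

At B3LYP/def2-SVP, the 4-chlorophenyl member has a barrier of 28.7 kcal/mol and the trimethylsilyl member one of 24.7 kcal/mol; the gap is 4.0 kcal/mol, and the lower barrier is the trimethylsilyl member's.

The barriers at B3LYP-D3(BJ)/def2-SVP are 26.1 kcal/mol for the 4-chlorophenyl member and 21.2 kcal/mol for the trimethylsilyl member: the two lie 4.9 kcal/mol apart, and the trimethylsilyl member has the lower barrier.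

The barriers move by -2.6 kcal/mol for the 4-chlorophenyl member and by -3.5 kcal/mol for the trimethylsilyl member between B3LYP/def2-SVP and B3LYP-D3(BJ)/def2-SVP; the gap, the trimethylsilyl member's barrier less the 4-chlorophenyl member's, goes from -4.0 kcal/mol to -4.9 kcal/mol: a move of 0.9 kcal/mol.

With 90 pairs of 91 reactions of this class counted, the median size of a barrier's move is 2.5 kcal/mol, that of a gap's move 0.8 kcal/mol; 1.1 kcal/mol or less is the move of eight gaps in ten; 57 of the pairs have a gap that is called at B3LYP/def2-SVP: at B3LYP-D3(BJ)/def2-SVP the order is kept in 52 of these, turned round in none and too close to call in 5; this pair is among those counted.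

Where a further pair of the class comes in, the gap at B3LYP-D3(BJ)/def2-SVP is usually found within 1.1 kcal/mol of the gap at B3LYP/def2-SVP; a barrier by itself moves by 2.5 kcal/mol in the median, at least twice as far as a gap (0.8 kcal/mol); these numbers are on the change of level alone, not on how true either level is.

For this pair the gap's move is 0.9 kcal/mol: within the 1.1 kcal/mol that covers eight cases of ten; and the order stands: the lower barrier is the trimethylsilyl member's at B3LYP/def2-SVP and at B3LYP-D3(BJ)/def2-SVP.

How often such an estimate holds was counted on some computed cases of the class; for further cases it may hold less often.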